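`[CH:1]#[N+:8][S-:2].C[C:3]1=[CH:7]CCCC1=O`

One group changes between the two reactions: the hydrogen on C1 of `C#[N+][S-]`, the hydrogen member, is replaced by a trifluoromethyl group in `FC(F)(F)C#[N+][S-]`, the trifluoromethyl member. The other molecule is the same in both, `C[C:3]1=[CH:7]CCCC1=O`, a six-membered ring ketone with a methyl group on C3 and a double bond from C3 to C7.

Where does the new group sit relative to the reacting atoms? The reaction is `[CH:1]#[N+:8][S-:2].C[C:3]1=[CH:7]CCCC1=O>>C[C@@:3]12C(=O)CCC[C@@H:7]1[CH:1]=[N:8][S:2]2`. C1-C7 forms and S2-C3 forms in the same step, while C7-C3 drops to a single bond and C1-N8 drops to a double bond. C1 is one of the atoms that gains a bond, and the group stands directly on it.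

What does a group on that atom do to the barrier? A word on the energies: unless something else is named, an energy here is an electronic energy at ωB97M-V/def2-TZVP on geometries from B3LYP-D3(BJ)/def2-SVP in the gas phase, and a barrier is counted from the separated molecules. In the calculation, from the hydrogen member to the trifluoromethyl member the barrier in electronic energy above the separated molecules at ωB97M-V/def2-TZVP//B3LYP-D3(BJ)/def2-SVP in the gas phase goes down by 4.2 kcal/mol, from 8.4 kcal/mol to 4.2 kcal/mol.

What do the two transition states look like? The group stands on C1, and the atom facing C1 across the gap is C7. How long is that contact in each member? In the optimised structures, C1-C7 at the transition state of the trifluoromethyl member, 2.24 Å, is longer than that bond at the transition state of the hydrogen member, 2.20 Å.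

S2 stands at the other end of the chain C1, N8, S2, two bonds from the carbon that carries the group, and it meets C3, the carbon with the methyl group. How long is this second contact? At this end of the chain, S2-C3 at the transition state of the trifluoromethyl member, 3.00 Å, is longer than that bond at the transition state of the hydrogen member, 2.95 Å.

How far have the two new bonds come, set against their whole change? By bond order is meant the Wiberg bond order in the IAO basis, at B3LYP-D3(BJ)/def2-SVP. Along the path, the transition state is early in both members, and the two members are about the same in the share of its change in bond order that C1-C7 has made and the share of its change in bond order that S2-C3 has made, all at the transition state.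

Where does each step end? Each reaction closes a ring through C1, N8, S2, C3 and C7, and this ring shares C3 and C7 with the six-membered ring: `C[C@]12SN=C[C@H]1CCCC2=O` for the hydrogen member and `C[C@]12SN=C(C(F)(F)F)[C@H]1CCCC2=O` for the trifluoromethyl member. What is the energy of that change? At the end of the step, the reaction energy in electronic energy between the separate, relaxed molecules of the two sides at ωB97M-V/def2-TZVP//B3LYP-D3(BJ)/def2-SVP in the gas phase for the hydrogen member, -48.0 kcal/mol, is higher than that for the trifluoromethyl member, -57.3 kcal/mol.

And the barriers at the level of the geometry optimisation? There, the barrier in electronic energy above the separated molecules at B3LYP-D3(BJ)/def2-SVP in the gas phase for the trifluoromethyl member, -1.9 kcal/mol, is lower than that for the hydrogen member, 2.6 kcal/mol.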